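`CO[C:4]1=[C:7]([N+](=O)[O-])[CH2:6][N:3]=[N:8][CH2:5]1>>CO[C:4]([C:7]([N+](=O)[O-])=[CH2:6])=[CH2:5].[N:3]#[N:8]`

`CO[C:4]1=[C:7](c2ccccn2)[CH2:6][N:3]=[N:8][CH2:5]1>>CO[C:4]([C:7](c1ccccn1)=[CH2:6])=[CH2:5].[N:3]#[N:8]`

As drawn, from left to right, either reaction is a retro-Diels-Alder loss of dinitrogen from a 3,6-dihydropyridazine to a diene.

Both members share one ring skeleton: each reactant is a six-membered ring of four carbon atoms and two adjacent nitrogen atoms. Its atoms run in the order C4, C7, C6, N3, N8, C5 and back to C4, with double bonds drawn at C7-C4 and N8-N3 and with C5 and C6 as methylene carbons. A methoxy group stands on C4 in both. The two reactions also share their bond changes. C6-N3 and C5-N8 break, and no bond forms between atoms that were unbonded. C6-C7 and C4-C5 each rise to a double bond, C7-C4 drops to a single bond, and N8-N3 rises to a triple bond. The one group that differs stands on C7: the nitro member carries a nitro group there, bound through its nitrogen, and the 2-pyridyl member a 2-pyridyl ring, bound through the ring carbon beside the ring nitrogen. C7 holds neither breaking bond; it is directly bonded to C6, which gives up N3. The products are dinitrogen, from N3 and N8, and an open-chain diene with methylene ends C5 and C6, keeping the methoxy group on C4 and the varied group on C7.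

No lower barrier is named where the two lie within 1.0 kcal/mol; both members' barriers are counted from the reactant at its lowest located minimum; no structure is optimised anew for either level: the geometries are those of B3LYP-D3(BJ)/def2-SVP; all barriers here are electronic energies in the gas phase.

At M06-2X/def2-TZVP one finds a barrier of 11.4 kcal/mol for the nitro member and of 12.6 kcal/mol for the 2-pyridyl member; between the two lies a gap of 1.2 kcal/mol, the nitro member being the lower.

At ωB97M-V/def2-TZVP, the nitro member has a barrier of 12.5 kcal/mol and the 2-pyridyl member one of 13.7 kcal/mol; the gap is 1.2 kcal/mol, and the lower barrier is the nitro member's.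

With the change of level the nitro member's barrier moves by +1.1 kcal/mol and the 2-pyridyl member's by +1.1 kcal/mol; the gap, the 2-pyridyl member's barrier less the nitro member's, stays at +1.2 kcal/mol: no move, to the tenth.

With 315 pairs of 253 reactions of this class counted, the median size of a barrier's move is 1.1 kcal/mol, that of a gap's move 0.2 kcal/mol; 0.3 kcal/mol or less holds for eight of ten gaps; 146 of the pairs have a gap that is called at M06-2X/def2-TZVP: at ωB97M-V/def2-TZVP the order is kept in 133 of these, turned round in none and too close to call in 13; this pair is one of those counted.

When a further pair of the class is taken up, the estimate of the gap at ωB97M-V/def2-TZVP is the gap at M06-2X/def2-TZVP, to within 0.3 kcal/mol in eight cases of ten; a single barrier is another matter: its median move, 1.1 kcal/mol, is at least twice the gap's, 0.2 kcal/mol; the 0.3 kcal/mol comes from the spread of the gaps' moves and holds nothing of the error of either level.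

For this pair the gap's move is 0.0 kcal/mol: within the 0.3 kcal/mol of eight in ten; and the order stands: the lower barrier is the nitro member's at M06-2X/def2-TZVP and at ωB97M-V/def2-TZVP.

How often such an estimate holds was counted on some computed cases of the class; for further cases it may hold less often.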